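`[c:3]1([c:1](nc(N2CC[C@H](C2)O)n[cH:5]1)[CH3:9])-[c:8]1[cH:10]c(cc2[nH]n[cH:6][c:7]12)C(F)(F)F`

The part that moves is the bond C3-C8, which joins the pyrimidine ring to the six-membered ring of the indazole, and your question is what it costs to carry one ring past the other. Here is the molecule: `[c:3]1([c:1](nc(N2CC[C@H](C2)O)n[cH:5]1)[CH3:9])-[c:8]1[cH:10]c(cc2[nH]n[cH:6][c:7]12)C(F)(F)F`

OrbMol v2 (a neural network potential) supplied both energies and geometries. The pyrrolidine, with its hydroxyl group, hangs from the pyrimidine ring, and the trifluoromethyl group sits on the six-membered ring of the indazole. What happens here is a biaryl-type turn through the plane. Of the four atoms beside the axis, C5 bears a hydrogen, C1 bears a methyl group, C10 bears a hydrogen and C7 belongs to a fused ring. In the flat form C1 lines up with C10, and C5 with C7.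

A forecaster had the drawing and the motion alone to work from. The forecaster judged that the methyl group by itself would hold the rings well out of one plane, and that H6 would add a further push, softened by the way the five-membered ring splays that hydrogen outward. The start was pictured as turned well out of line yet stopping short of a full crossing of the planes, for the electron-poor pyrimidine still kept some overlap with the indazole. In the passage at issue, the forecaster had the methyl group pressing on H10 and H5 pressing on H6, and took this as the gentler of the two passages, for the other one would drive the methyl group into H6. The methyl contact was priced like the one in an ortho-methyl biaryl, with a smaller charge added for H5 against H6. Splaying bond angles and a turning methyl group were thought to relieve part of the cost, regained overlap to offset a little more, and the pyrrolidine, hydroxyl and trifluoromethyl groups were set aside as remote.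

Here is what the calculation found, point by point. At the saddle point the angle between the two ring planes comes to 0°; it is about 55° in the first minimum and about 55° in the second minimum. On the twist at the start the forecaster said 60°, which is about 5° too wide. In the first minimum C3-C8 is 1.48 Å, at the saddle point 1.49 Å, in the second minimum 1.48 Å. The angle C1-C3-C8 is 124° in the first minimum, 127° at the saddle point and 124° in the second minimum. The torsion C1-C3-C8-C7 is 180° at the saddle. Now read the contacts along the two edges of the ring pair. On the edge where C1 faces C10, the closest contact at the transition state is H9···H10 at 1.95 Å. Where C5 passes C7, H5···H6 closes to 1.74 Å at the saddle point.

That leaves the cost of the turn. Barriers count from the starting form, in gas-phase electronic energy. The passage carries a 9.6 kcal/mol barrier. The barrier belongs to one initial conformer. Set that figure beside the forecast: for the barrier the forecast came to 9.5 kcal/mol, 0.1 kcal/mol too low. A word on the method. The potential approximates ωB97M-V in def2-TZVPD. Now carry the turn through to the end of the path. The end lies at 0.0 kcal/mol against the start, which counts as level. One last note on the path. The passage with C1 facing C7 was not computed.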